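The question is how high the barrier of the step `CO[Si](OC)(OC)/[CH:9]=[CH:1]\[O:6][CH2:3][CH:4]=[CH2:5]>>CO[Si](OC)(OC)[C@@H:9]([CH2:5][CH:4]=[CH2:3])[CH:1]=[O:6]` lies, and what that number means.

The trimethoxysilyl group sits on C9, which is double-bonded to C1. C1 carries O6, and O6 carries the allyl chain C3, C4, C5, with C5 as its methylene end. In the drawn product C9-C5 forms and O6-C3 breaks. C1-O6 rises to a double bond, C3-C4 rises to a double bond, C9-C1 drops to a single bond and C4-C5 drops to a single bond. As drawn, from left to right, this step is a Claisen-type [3,3]-sigmatropic rearrangement of an allyl vinyl or allyl aryl ether, sulfide or amine. In the calculation the reacting atoms form a ring of six atoms at the transition state, in the boat shape.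

The forecaster reasoned that a boat arrangement would cost extra energy over a chair because of eclipsing along the forming and breaking bonds. The trimethoxysilyl group on C9 should not greatly change the barrier, though it might lower it slightly. The forecaster argued that trading a carbon-oxygen single bond and a carbon-carbon pi bond for a carbonyl pi bond and a carbon-carbon single bond should release energy, and that the silyl group should not change this much.

Now the numbers, for which energies are given in electronic energy at ωB97M-V/def2-TZVP//B3LYP-D3(BJ)/def2-SVP in the gas phase and a barrier is counted from the reactant at its lowest located minimum, unless something else is named. The climb comes out as a barrier of 35.9 kcal/mol in electronic energy above the reactant at its lowest located minimum at ωB97M-V/def2-TZVP//B3LYP-D3(BJ)/def2-SVP in the gas phase. The blind forecast of 33.0 kcal/mol for the barrier in electronic energy above the reactant at its lowest located minimum at ωB97M-V/def2-TZVP//B3LYP-D3(BJ)/def2-SVP in the gas phase lies 2.9 kcal/mol under the calculated value.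

Zero-point energy is the vibrational energy that a molecule keeps even at absolute zero. With that term included, the step has a barrier of 34.8 kcal/mol in electronic energy with zero-point energy above the reactant at its lowest located minimum at ωB97M-V/def2-TZVP//B3LYP-D3(BJ)/def2-SVP in the gas phase. Going from electronic energy to electronic energy with zero-point energy at B3LYP-D3(BJ)/def2-SVP in the gas phase lowers the barrier, counted from the reactant at its lowest located minimum, by 1.1 kcal/mol. In enthalpy the step has a barrier of 34.3 kcal/mol in enthalpy above the reactant at its lowest located minimum at ωB97M-V/def2-TZVP//B3LYP-D3(BJ)/def2-SVP in the gas phase. Going from electronic energy to enthalpy at B3LYP-D3(BJ)/def2-SVP in the gas phase lowers the barrier, counted from the reactant at its lowest located minimum, by 1.6 kcal/mol. The harmonic treatment of free energy brings a barrier of 36.6 kcal/mol in free energy (harmonic, 1 atm) above the reactant at its lowest located minimum at ωB97M-V/def2-TZVP//B3LYP-D3(BJ)/def2-SVP in the gas phase. Going from electronic energy to free energy (harmonic, 1 atm) at B3LYP-D3(BJ)/def2-SVP in the gas phase moves the barrier, counted from the reactant at its lowest located minimum, by 0.7 kcal/mol: the two values count as about the same. Treating the low modes after Grimme brings a barrier of 35.7 kcal/mol in free energy (low modes after Grimme, 1 atm) above the reactant at its lowest located minimum at ωB97M-V/def2-TZVP//B3LYP-D3(BJ)/def2-SVP in the gas phase. Going from electronic energy to free energy (low modes after Grimme, 1 atm) at B3LYP-D3(BJ)/def2-SVP in the gas phase moves the barrier, counted from the reactant at its lowest located minimum, by 0.2 kcal/mol: the two values count as about the same. The other standard state brings a barrier of 36.6 kcal/mol in free energy (harmonic, 1 M) above the reactant at its lowest located minimum at ωB97M-V/def2-TZVP//B3LYP-D3(BJ)/def2-SVP in the gas phase and a barrier of 35.7 kcal/mol in free energy (low modes after Grimme, 1 M) above the reactant at its lowest located minimum at ωB97M-V/def2-TZVP//B3LYP-D3(BJ)/def2-SVP in the gas phase.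

Then comes the starting point of the count. Only one molecule reacts, so there is no pair of partners to count from. The minimum at the reactant end of the path is a starting point of its own, and from it the saddle point stands at a barrier of 32.0 kcal/mol in electronic energy above the minimum at the reactant end of the path at ωB97M-V/def2-TZVP//B3LYP-D3(BJ)/def2-SVP in the gas phase.

The path leads to the aldehyde `C=CC[C@@H](C=O)[Si](OC)(OC)OC`. The step ends with a reaction energy of -17.7 kcal/mol in electronic energy between the minima at the two ends of the path at ωB97M-V/def2-TZVP//B3LYP-D3(BJ)/def2-SVP in the gas phase. A second value is a reaction energy of -16.5 kcal/mol in electronic energy between the minima at the two ends of the path at B3LYP-D3(BJ)/def2-SVP in the gas phase. A third value is a reaction energy of -15.5 kcal/mol in electronic energy between the reactant and the product, each at its lowest located minimum at ωB97M-V/def2-TZVP//B3LYP-D3(BJ)/def2-SVP in the gas phase. The blind forecast of -18.0 kcal/mol for the reaction energy in electronic energy between the reactant and the product, each at its lowest located minimum at ωB97M-V/def2-TZVP//B3LYP-D3(BJ)/def2-SVP in the gas phase lies 2.5 kcal/mol under the calculated value.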